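Question: which bonds change in `O=[S@@:9](c1cccc(Cl)c1)[O:4][CH2:6][C:2]#[CH:8]>>O=[S:9](c1cccc(Cl)c1)([CH:8]=[C:2]=[CH2:6])=[O:4]`, and what barrier does the calculation give for this step?

In the reactant `[CH:8]#[C:2][CH2:6][O:4][S@@:9](=O)c1cccc(Cl)c1`, sulfur S9 bears a meta-chlorophenyl ring, a doubly bonded oxygen and the singly bonded oxygen O4. O4 is bonded to the methylene carbon C6, which sits next to the alkyne: C2 is the inner alkyne carbon and C8 the terminal one, with one hydrogen. As drawn, from left to right, this step is a [2,3] rearrangement of a propargyl sulfinate to an allenyl sulfone. S9 and C8 lie at the two ends of a chain through O4, C6 and C2, and at the saddle point these five reacting atoms form a ring of five atoms. C8-S9 forms and C6-O4 breaks. O4-S9 rises to a double bond, the C8-C2 triple bond drops to a double bond, and C2-C6 rises to a double bond. The product `[CH2:6]=[C:2]=[CH:8][S:9](=O)(=[O:4])c1cccc(Cl)c1` has a sulfone centre at S9 with two doubly bonded oxygens, and an allene chain bound to sulfur through C8, ending in the methylene carbon C6.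

Barriers from the reactant at its lowest located minimum, in electronic energy, in the gas phase, on geometries optimised at B3LYP-D3(BJ)/def2-SVP. This step's barrier reads 32.6 kcal/mol at B3LYP-D3(BJ)/def2-SVP and 28.0 kcal/mol at ωB97M-V/def2-TZVP, a move by -4.6 kcal/mol. Of its class 85 steps are computed alike: for them that move has a median of -4.6 kcal/mol, and eight of ten lie between -6.4 kcal/mol and +0.5 kcal/mol: this step lies inside that span. The allowance is larger than the size of the class's median move, -4.6 kcal/mol, and carries more weight; for a next step computed alike expect the barrier at ωB97M-V/def2-TZVP within 5.1 kcal/mol of its barrier at B3LYP-D3(BJ)/def2-SVP plus the class's median: for eight of ten or more of the counted steps the allowance was enough. On this step itself the barrier at B3LYP-D3(BJ)/def2-SVP lies 4.6 kcal/mol from the one at ωB97M-V/def2-TZVP; the median added brings it to 28.0 kcal/mol, 0.0 kcal/mol away: within the allowance. This step belongs to the 85 steps counted.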